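How far along its path does the saddle point of the step `O=[C:1]1[CH:8]=[C:5](C(F)(F)F)[C@@H:2]1C1OCCO1>>O=[C:1]=[CH:8]/[C:5](C(F)(F)F)=[CH:2]\C1OCCO1` lie, and does this step go with the others of its class?

Four bonds change between the two sides: C1-C2 breaks, C1-C8 rises to a double bond, C5-C2 rises to a double bond, and C8-C5 drops to a single bond. No pair of atoms that is unbonded on the left becomes bonded on the right.

The step drawn here, read from left to right, is an electrocyclic ring opening of a cyclobutenone to a vinylketene.

The reactant is a four-membered carbocycle with one ketone and one carbon-carbon double bond in the ring. Going round it by the labels, C1 is the carbonyl carbon and is bonded to C8 and C2. C8 bears one hydrogen and is joined to C5 by the double bond. C5 bears the trifluoromethyl group and is bonded to C2. C2 bears one hydrogen and the dioxolanyl group, and its bond to C1 closes the ring. C2 is also drawn as a stereocentre.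

The substituent on C2 is a five-membered ring with two oxygens, attached through the carbon that lies between those oxygens. The breaking bond C1-C2 therefore joins the carbonyl carbon to the carbon that carries this group. The carbonyl oxygen sits on one end of that bond, and the dioxolanyl group sits on the other.

The trifluoromethyl group stands on C5, which is bonded to C2 and C8, and so it is next to that breaking bond without being on either of its ends. The bonds inside the dioxolanyl group and the trifluoromethyl group appear on neither side as changed.

The product is an open chain. C1 is now the central carbon of the ketene unit, double-bonded to its oxygen and to C8. C8 keeps its hydrogen and is singly bonded to C5. C5 keeps the trifluoromethyl group and is double-bonded to C2, which keeps its hydrogen and the dioxolanyl group. The double bond between C5 and C2 is drawn with a defined configuration.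

At B3LYP-D3(BJ)/def2-SVP in the gas phase: electronic energies, counted from the minimum at the reactant end of the path; a bond's progress is the share made of its change in Wiberg bond order between the path's two ends. The step has a barrier of 27.2 kcal/mol and a reaction energy of -4.6 kcal/mol. The saddle point in numbers: C1-C2 2.15 Å (bond order 0.39). There the breaking bond has come 61% of its way; in its class, 632 steps computed alike, the median is 59% and eight of ten lie between 56% and 63%: this step lies inside that span. These steps split at their median reaction energy, -1.5 kcal/mol: the half with the lower reaction energies has its saddle points at a median of 58%, the other half at 60%: in this class the bonds have come less far at the saddle points of the steps with the lower reaction energies; this step is of the half with the lower reaction energies. The 87 classes computed alike, cut in three by their median reaction energies: in the most downhill third (-107.9 kcal/mol to -31.5 kcal/mol) the classes' saddle points lie at a median of 27%, in the middle third at 39%, in the third at the uphill end (-9.5 kcal/mol to +39.7 kcal/mol) at 51%; this step's class, at -1.5 kcal/mol, is of the last third; for related steps textbooks know this direction, the more downhill the earlier the saddle point, as the Hammond postulate. A next step of this step's class has 4 points to allow for around the class's median: eight of ten or more of its steps keep within that; less far the lower that next step's reaction energy.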